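Student: I have the step `CC[C:9]#[N+:3][N-:6]C.COC(=O)[C:4]#[N:1]>>CC[c:9]1[n:3][n:6](C)[c:4](C(=O)OC)[n:1]1` in front of me, so how do I think it through?

Tutor: At the transition state, how far has each new bond come, and what does reaching that point cost? Start with the drawing and leave the numbers aside for a moment. The step drawn here, read from left to right, is a 1,3-dipolar cycloaddition of a nitrile imine to a nitrile. Partner A is `CC[C:9]#[N+:3][N-:6]C`, which bears N3, N6 and C9, and partner B is `COC(=O)[C:4]#[N:1]`, which bears N1 and C4.

Read partner A along its chain: an ethyl group sits on C9, C9 is triple-bonded to N3, N3 carries the positive formal charge, and N6 carries the negative formal charge and a methyl group. In partner B the ester group sits on C4, and C4 is triple-bonded to N1. Now look at the product, a five-membered ring of three nitrogens and two carbons. Walk round it: C9, N3, N6, C4, N1, and back to C9. Two bonds form, C9-N1 and N6-C4, and each joins an end of partner A to an end of partner B. That leaves several questions open. How close do the reacting atoms stand at the saddle point? What has become of the two triple bonds? Which way does charge move? What does each partner pay for its new shape?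

Take the distances. The optimised structure has lengths of 2.17 Å for C9-N1 and 2.25 Å for N6-C4 at the transition state. The finished ring has C9-N1 at 1.36 Å at the product end of the path and N6-C4 at 1.37 Å.

A length is one measure of progress and bond order is another, and here bond orders are Wiberg bond orders in the IAO basis and charges are IAO charges, at B3LYP-D3(BJ)/def2-SVP. The two new bonds carry a bond order of 0.25 for C9-N1 at the transition state and a bond order of 0.22 for N6-C4. The drawn triple bonds stand at a bond order of 2.14 for C9-N3 and a bond order of 2.60 for N1-C4. On average the two forming bonds stand at 18% of their change in bond order. At the transition state, C9-N1 and N6-C4 are about equally far along, and the saddle point is early.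

Now the charge, and the direction it takes. Partner A has given up 0.17 e of charge at the transition state, and partner B has taken up 0.17 e of charge at the transition state.

Next comes the price of the new shapes. Energies are given in electronic energy at M06-2X/def2-TZVP//B3LYP-D3(BJ)/def2-SVP in the gas phase, unless something else is named, and a barrier is counted from the complex of the two partners. The electronic distortion energy of partner B at B3LYP-D3(BJ)/def2-SVP in the gas phase, 3.1 kcal/mol, is smaller than that of partner A, 13.9 kcal/mol. Against that cost stands an electronic interaction energy of -19.4 kcal/mol between the two distorted partners at the transition state at B3LYP-D3(BJ)/def2-SVP in the gas phase.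

How high is the barrier? The calculation arrives at a barrier in electronic energy above the complex of the two partners at M06-2X/def2-TZVP//B3LYP-D3(BJ)/def2-SVP in the gas phase that comes to 10.4 kcal/mol.

Where does the step end? It ends with a reaction energy of -84.7 kcal/mol in electronic energy between the minima at the two ends of the path at M06-2X/def2-TZVP//B3LYP-D3(BJ)/def2-SVP in the gas phase.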